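Start with what the forecaster had in front of it and what it lacked. It had the two drawn molecules, the list of bonds that change, and the method; it had no energy, no length and no bond order. You can look at the same drawings: `O[CH:6]=[O:4].O=[C:7]1[O:3][CH:8]1[OH:5]>>O=[C:7]([O:3][CH:8]=[O:5])[CH:6](O)[OH:4]`. To fix the names, partner A is `O=[C:7]1[O:3][CH:8]1[OH:5]`, which bears O3, O5, C7, C8 and H5, and partner B is `[O:4]=[CH:6]O`, which bears O4 and C6. Partner A is a three-membered ring made of C7, O3 and C8, and C8 carries a hydroxyl group, O5 with H5. On the way to `[O:5]=[CH:8][O:3][C:7](=O)[CH:6](O)[OH:4]`, C6-C7 forms, O4-H5 forms, C7-C8 breaks and O5-H5 breaks.

How did the forecaster reason toward a barrier? The forecaster pictured ring opening, carbon-carbon bond making and proton transfer as one motion. It reasoned that the carbon of a carbonyl group is a poor nucleophile. It thought that opening the small ring and handing the proton across inside the same motion should reduce the cost. Even so, it expected the attack of one carbonyl carbon on another to be demanding, and it guessed a high barrier on those grounds.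

And the proton? The forecaster thought that the hydroxyl group on C8 would turn acidic as C8 takes on carbonyl character. It reasoned that O4 would become a stronger base as the two carbons approach. It expected H5 to lie between the two oxygens, somewhat nearer to O5 than to O4. With several bonds partly made and partly broken at once, the forecaster judged that the transition state would be central.

Now to the computed saddle point, and you begin with the proton. On the side that H5 leaves, the optimised structure has O5-H5 at 1.41 Å at the transition state, coming from O5-H5 at 0.99 Å at the reactant end of the path. The blind forecast of 1.15 Å for O5-H5 at the transition state was 0.26 Å too short. On the receiving side you find O4-H5 at 1.06 Å, on the way to O4-H5 at 0.98 Å at the product end of the path. For that distance, the blind forecast of 1.30 Å for O4-H5 at the transition state was 0.24 Å too long.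

What about the carbon skeleton? The ring bond stands as C7-C8 at 1.79 Å, and the new bond as C6-C7 at 2.26 Å.

How far has each bond come? A convention is needed here: bond orders are Wiberg bond orders in the IAO basis and charges are IAO charges, at B3LYP-D3(BJ)/def2-SVP. For the two bonds to hydrogen, O5-H5 has made 74% of its change in bond order at the transition state, and O4-H5 has made 73% of its change in bond order. For the two carbon-carbon bonds, C7-C8 has made 50% of its change in bond order, and C6-C7 has made 29% of its change in bond order. Over all four, on average the four forming and breaking bonds stand at 56% of their change in bond order. As to where the saddle point lies on the path, the blind forecast that the transition state would be central holds: this is a central transition state.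

That leaves the height. One more convention: unless something else is named, an energy here is an electronic energy at ωB97M-V/def2-TZVP on geometries from B3LYP-D3(BJ)/def2-SVP in the gas phase, and a barrier is counted from the separated molecules. The two partners pay differently to reach the saddle-point shape: the electronic distortion energy of partner B at B3LYP-D3(BJ)/def2-SVP in the gas phase, 12.5 kcal/mol, is smaller than that of partner A, 83.6 kcal/mol. Against that cost the calculation sets an electronic interaction energy of -63.2 kcal/mol between the two distorted partners at the transition state at B3LYP-D3(BJ)/def2-SVP in the gas phase. At the level of the geometries this comes out as a 32.8 kcal/mol barrier in electronic energy above the separated molecules at B3LYP-D3(BJ)/def2-SVP in the gas phase. The refined energy is a 39.3 kcal/mol barrier in electronic energy above the separated molecules at ωB97M-V/def2-TZVP//B3LYP-D3(BJ)/def2-SVP in the gas phase. Here the blind forecast of 38.0 kcal/mol for the barrier in electronic energy above the separated molecules at ωB97M-V/def2-TZVP//B3LYP-D3(BJ)/def2-SVP in the gas phase was 1.3 kcal/mol too low, which counts as a hit.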